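`CCC(=O)[C:6]#[N+:7][S-:1].O=S(=O)(c1ccc(Cl)cc1)[C:8]#[N:4]`

C6-N4 and S1-C8 are the two bonds that have to be made in `CCC(=O)[C:6]#[N+:7][S-:1].O=S(=O)(c1ccc(Cl)cc1)[C:8]#[N:4]>>CCC(=O)[c:6]1[n:7][s:1][c:8](S(=O)(=O)c2ccc(Cl)cc2)[n:4]1`. No bond is drawn as lost outright: C6-N7 and N4-C8 are triple bonds on the left, and both stand inside a ring on the right. The product holds a five-membered ring. As drawn, from left to right, this step is a 1,3-dipolar cycloaddition of a nitrile sulfide to a cyano group. Partner A is `CCC(=O)[C:6]#[N+:7][S-:1]`, which bears S1, C6 and N7, and partner B is `[N:4]#[C:8]S(=O)(=O)c1ccc(Cl)cc1`, which bears N4 and C8.

What sits on the reacting atoms? C6 carries a ketone carbonyl with an ethyl group behind it, and C8 carries a sulfonyl group with a chlorinated benzene ring. S1 is the terminal atom of partner A, and N4 is the terminal atom of partner B. The drawing stops there, and several things have to be known before anything more can be said. Do the new bonds arise in one passage, or does the path stop at an intermediate on the way? Where does the saddle point lie between the two ends? Which partner hands electrons to the other, and what does the change of shape cost?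

Take the path first. The path has a single stage, and the saddle point has a single imaginary frequency of 218i cm-1. What moves in that mode? C6-N4 makes up 63% of the stretching of the two forming bonds in the imaginary mode, and S1-C8 makes up 37% of the stretching of the two forming bonds in the imaginary mode.

Next, the geometry. The optimised structure has C6-N4 at 2.32 Å and S1-C8 at 2.43 Å at the transition state. For comparison, the ring closes with C6-N4 measuring 1.37 Å at the product end of the path and S1-C8 measuring 1.74 Å.

Distances give no direct measure of bonding, so bond orders come next: by bond order is meant the Wiberg bond order in the IAO basis, by charge the IAO charge, at B3LYP-D3(BJ)/def2-SVP. How far has each new bond come? C6-N4 stands at 14% of its change in bond order at the transition state, and S1-C8 stands at 23% of its change in bond order. On average the two forming bonds stand at 19% of their change in bond order, and the transition state is early. What has become of the two triple bonds at this point? The structure has a C6-N7 bond order of 2.25 at the transition state and an N4-C8 bond order of 2.60.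

Now for the direction of electron flow. Partner A has given up 0.22 e of charge at the transition state, and partner B has taken up 0.22 e of charge at the transition state. What do the frontier orbitals say? The gap from the HOMO of partner A to the LUMO of partner B at B3LYP-D3(BJ)/def2-SVP, 4.1 eV, is smaller than the gap from the HOMO of partner B to the LUMO of partner A at B3LYP-D3(BJ)/def2-SVP, 5.2 eV.

Energies are the last thing to settle, and what follows is free energy (low modes after Grimme, 1 atm) at ωB97M-V/def2-TZVP on geometries from B3LYP-D3(BJ)/def2-SVP in the gas phase, with each barrier counted from the separated molecules, wherever nothing else is named. What does it cost to bend each partner into shape? The electronic distortion energy of partner A at B3LYP-D3(BJ)/def2-SVP in the gas phase, 12.3 kcal/mol, is larger than that of partner B, 5.9 kcal/mol. Once bent, the partners show an electronic interaction energy of -22.1 kcal/mol between the two distorted partners at the transition state at B3LYP-D3(BJ)/def2-SVP in the gas phase.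

How high is the climb, then? The calculation gives a 15.6 kcal/mol barrier above the separated molecules, in free energy (low modes after Grimme, 1 atm) at ωB97M-V/def2-TZVP//B3LYP-D3(BJ)/def2-SVP in the gas phase. And where does the step end? It closes with a reaction energy that comes to -49.2 kcal/mol between the separate, relaxed molecules of the two sides, in free energy (low modes after Grimme, 1 atm) at ωB97M-V/def2-TZVP//B3LYP-D3(BJ)/def2-SVP in the gas phase.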